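Which groups sit on or next to the reacting atoms of `C#[C:2][CH:8](N)/[CH:5]=[CH:9]\[CH3:7]>>N/[CH:8]=[CH:5]/[CH:9]=[CH2:7].C#[CH:2]`? A class means here the same pattern of bonds that form, break or change their order, between the same elements; its members are steps of two public data sets, computed anew.

C8 carries the amino group, one hydrogen, C5 and C2, and C2 is the inner carbon of an ethynyl group. C5 and C9 share a double bond, with one hydrogen on each, and C8 and C7 stand cis across it. C7 is a methyl carbon on C9, and H7 is one of its three hydrogens. The reactant is an open-chain amine with no ring and no formal charge as drawn. The nitrogen and the terminal ethynyl carbon are bystanders: neither appears in a bond that changes.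

Which bonds change? Two bonds break, C8-C2 and C7-H7, and one bond forms, C2-H7. H7 therefore passes from the methyl carbon to the inner ethynyl carbon, while the ethynyl group parts from C8. Along the chain, C8-C5 rises to a double bond, C5-C9 drops to a single bond, and C7-C9 rises to a double bond.

How are the reacting atoms arranged at the saddle point? There, C2, H7, C7, C9, C5 and C8 form a ring of six atoms.

What comes out of the step? One molecule goes in and two leave. One is ethyne, `C#[CH:2]`, in which C2 now bears the former H7. The other is an aminobutadiene, `[CH2:7]=[CH:9]/[CH:5]=[CH:8]/N`, in which C7 is a methylene end and the amino group and C9 stand trans across the new double bond at C8.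

Geometries from B3LYP-D3(BJ)/def2-SVP; on them electronic energies in the gas phase, barriers from the minimum at the reactant end of the path. Between M06-2X/def2-TZVP and ωB97M-V/def2-TZVP this step's barrier moves by +1.7 kcal/mol: from 57.0 kcal/mol to 58.7 kcal/mol. Eight of ten of the 30 steps of its class computed alike show a move between +0.4 kcal/mol and +1.8 kcal/mol, with a median of +1.0 kcal/mol: this step lies inside that span. In eight of ten or more of these steps the class's median, added to the barrier at M06-2X/def2-TZVP, gave the barrier at ωB97M-V/def2-TZVP to within 0.8 kcal/mol: on a next step of the class computed alike allow for that much. On this step itself 57.0 kcal/mol with the median added gives 58.0 kcal/mol, 0.7 kcal/mol from the 58.7 kcal/mol at ωB97M-V/def2-TZVP: within that allowance; with nothing added the two barriers lie 1.7 kcal/mol apart; this step is one of the 30 steps counted.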